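You asked how high the barrier of this step is, given that one saddle point seems to be quoted with several different numbers.

Let us begin with the drawing, because everything else has to start from it: `[CH2:5]=[CH:8][O-:9].COC[C:4](=[CH2:7])[C:1](=O)OC>>COC/[C:4]([CH2:7][CH2:5][CH:8]=[O:9])=[C:1](/[O-])OC`. In the smaller partner, C5 is a methylene end, doubly bonded to C8, and C8 carries O9 with the negative charge. In the larger partner, C7 is a methylene end, doubly bonded to C4. C4 carries a methoxymethyl group and also C1, the carbon of the methyl ester group.

The step drawn here, read from left to right, is a Michael addition of an enolate or phenolate through carbon.

Now read across the arrow. C5-C7 is the one new bond, and no bond breaks as drawn. C8-O9 rises to a double bond and C5-C8 drops to a single bond. C7-C4 drops to a single bond, C4-C1 rises to a double bond, and the bond from C1 to its carbonyl oxygen drops to a single bond. The negative charge stands on O9 on the left and on the oxygen attached to C1 on the right.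

What might one foresee from this alone? From the structures one would expect a small aldehyde enolate to be quite reactive. An unsubstituted methylene end should also be the most accessible site. The forecaster reasoned that the methoxymethyl group on C4 would make the acceptor slightly poorer. It thought an ester a milder activating group than a ketone or a nitro group. The forecaster argued that the polar solvent would stabilize the localized charge of the separated enolate more than the dispersed charge of the transition state.

For the overall energy, the forecaster reasoned that a new sigma bond at the cost of a pi bond should release much energy. It expected the charge to be less well stabilized in the ester enolate than in the aldehyde enolate. The tetrasubstituted double bond of the product should help a little. The forecaster concluded that the step should run clearly downhill.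

That is as far as the drawing goes, so let us turn to the calculation. One convention comes ahead of everything else: energies are given in electronic energy at ωB97M-V/def2-TZVP//B3LYP-D3(BJ)/ma-def2-SVP (with p functions on hydrogen) in a conductor-like polarizable continuum model of dimethyl sulfoxide, unless something else is named, and a barrier is counted from the separated molecules; the geometries were optimised in that medium too.

On that footing, the saddle point stands at a barrier of 8.1 kcal/mol in electronic energy above the separated molecules at ωB97M-V/def2-TZVP//B3LYP-D3(BJ)/ma-def2-SVP (with p functions on hydrogen) in a conductor-like polarizable continuum model of dimethyl sulfoxide.

The blind forecast of 9.0 kcal/mol for the barrier in electronic energy above the separated molecules at ωB97M-V/def2-TZVP//B3LYP-D3(BJ)/ma-def2-SVP (with p functions on hydrogen) in a conductor-like polarizable continuum model of dimethyl sulfoxide came out 0.9 kcal/mol too high, which counts as a hit.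

Your question now splits in two: which kind of energy, and counted from where? Take the kind of energy to begin with. Zero-point energy is the vibrational energy that a molecule keeps even at absolute zero, and a bare electronic energy leaves it out.

With that term included, the saddle point stands at a barrier of 9.2 kcal/mol in electronic energy with zero-point energy above the separated molecules at ωB97M-V/def2-TZVP//B3LYP-D3(BJ)/ma-def2-SVP (with p functions on hydrogen) in a conductor-like polarizable continuum model of dimethyl sulfoxide.

Enthalpy brings a barrier of 8.9 kcal/mol in enthalpy above the separated molecules at ωB97M-V/def2-TZVP//B3LYP-D3(BJ)/ma-def2-SVP (with p functions on hydrogen) in a conductor-like polarizable continuum model of dimethyl sulfoxide.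

The next rung is a barrier of 19.9 kcal/mol in free energy (harmonic, 1 atm) above the separated molecules at ωB97M-V/def2-TZVP//B3LYP-D3(BJ)/ma-def2-SVP (with p functions on hydrogen) in a conductor-like polarizable continuum model of dimethyl sulfoxide.

Treating the low modes differently brings a barrier of 21.2 kcal/mol in free energy (low modes after Grimme, 1 atm) above the separated molecules at ωB97M-V/def2-TZVP//B3LYP-D3(BJ)/ma-def2-SVP (with p functions on hydrogen) in a conductor-like polarizable continuum model of dimethyl sulfoxide.

The standard state is the final change, and there we meet a barrier of 18.0 kcal/mol in free energy (harmonic, 1 M) above the separated molecules at ωB97M-V/def2-TZVP//B3LYP-D3(BJ)/ma-def2-SVP (with p functions on hydrogen) in a conductor-like polarizable continuum model of dimethyl sulfoxide and a barrier of 19.3 kcal/mol in free energy (low modes after Grimme, 1 M) above the separated molecules at ωB97M-V/def2-TZVP//B3LYP-D3(BJ)/ma-def2-SVP (with p functions on hydrogen) in a conductor-like polarizable continuum model of dimethyl sulfoxide.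

All of these count from the separated molecules. The other starting point is the complex of the two partners, the minimum at the reactant end of the path.

Counted from there, the saddle point stands at a barrier of 9.9 kcal/mol in electronic energy above the complex of the two partners at ωB97M-V/def2-TZVP//B3LYP-D3(BJ)/ma-def2-SVP (with p functions on hydrogen) in a conductor-like polarizable continuum model of dimethyl sulfoxide.

The same zero yields a barrier of 11.3 kcal/mol in free energy (low modes after Grimme, 1 M) above the complex of the two partners at ωB97M-V/def2-TZVP//B3LYP-D3(BJ)/ma-def2-SVP (with p functions on hydrogen) in a conductor-like polarizable continuum model of dimethyl sulfoxide.

The barrier in electronic energy at B3LYP-D3(BJ)/ma-def2-SVP (with p functions on hydrogen) in a conductor-like polarizable continuum model of dimethyl sulfoxide counted from the complex of the two partners and that counted from the separated molecules lie 1.0 kcal/mol apart, which counts as about the same. One caution: in a basis of this size each partner borrows the other's basis functions once the two are close, which lowers the complex and the transition state by a few kcal/mol against the separated molecules (basis-set superposition).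

Last, let us see where the step leads.

The path ends with a reaction energy of -13.5 kcal/mol in electronic energy between the minima at the two ends of the path at ωB97M-V/def2-TZVP//B3LYP-D3(BJ)/ma-def2-SVP (with p functions on hydrogen) in a conductor-like polarizable continuum model of dimethyl sulfoxide.

Beside it stands a reaction energy of -13.1 kcal/mol in electronic energy between the minima at the two ends of the path at B3LYP-D3(BJ)/ma-def2-SVP (with p functions on hydrogen) in a conductor-like polarizable continuum model of dimethyl sulfoxide.

The calculation also has a reaction energy of -16.7 kcal/mol in electronic energy between the separate, relaxed molecules of the two sides at ωB97M-V/def2-TZVP//B3LYP-D3(BJ)/ma-def2-SVP (with p functions on hydrogen) in a conductor-like polarizable continuum model of dimethyl sulfoxide.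

The blind forecast of -12.0 kcal/mol for the reaction energy in electronic energy between the separate, relaxed molecules of the two sides at ωB97M-V/def2-TZVP//B3LYP-D3(BJ)/ma-def2-SVP (with p functions on hydrogen) in a conductor-like polarizable continuum model of dimethyl sulfoxide came out 4.7 kcal/mol too high.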